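`N#Cc1ccc([C@H:9]2[CH:2]=[CH:7][CH2:3][O:4][S@:6]2=O)cc1`

Start with the drawing. C9 carries a benzene ring with a cyano group at the para position, and it is bonded to S6 and to the alkene carbon C2. C3 is a methylene bonded to C7 and O4. S6 joins O4 to C9 and bears a second oxygen of its own. C9, C2, C7, C3, O4 and S6 make up a six-membered ring.

Here is the step: `N#Cc1ccc([C@H:9]2[CH:2]=[CH:7][CH2:3][O:4][S@:6]2=O)cc1>>N#Cc1ccc(/[CH:9]=[CH:2]\[CH:7]=[CH2:3])cc1.O=[S:6]=[O:4]`

The step drawn here, read from left to right, is a retro-hetero-Diels-Alder loss of sulfur dioxide from a sultine to a diene.

Two bonds break, C9-S6 and C3-O4. C2-C7 drops to a single bond, C9-C2 and C7-C3 each rise to a double bond, and O4-S6 rises to a double bond in the sulfur dioxide.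

How high should the climb be? The forecaster reasoned that C9 would take on partial positive character and that the aryl ring would stabilise it. It thought the cyano group would disfavour that character and raise the barrier a little. It judged that this ring should lose sulfur dioxide readily at mild temperatures, and it inferred a barrier to match.

The forecaster reasoned that trading two sigma bonds for a carbon-carbon pi bond and a sulfur-oxygen pi bond should come out close to thermoneutral. It thought conjugation of the new diene with the aryl ring would help, and it expected the cis diene to suffer some compression against the aryl group. The forecaster concluded that the reaction should be slightly uphill in electronic energy.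

Now the numbers, and first the convention: unless something else is named, an energy here is an electronic energy at ωB97M-V/def2-TZVP on geometries from B3LYP-D3(BJ)/def2-SVP in the gas phase, and a barrier is counted from the reactant at its lowest located minimum. The path computed for this step runs through the exo saddle point. The calculation gives a 31.4 kcal/mol barrier in electronic energy above the reactant at its lowest located minimum at ωB97M-V/def2-TZVP//B3LYP-D3(BJ)/def2-SVP in the gas phase. The blind forecast of 25.0 kcal/mol for the barrier in electronic energy above the reactant at its lowest located minimum at ωB97M-V/def2-TZVP//B3LYP-D3(BJ)/def2-SVP in the gas phase was 6.4 kcal/mol too low.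

Next, the same saddle point in other kinds of energy. Zero-point energy comes first, with a 29.8 kcal/mol barrier in electronic energy with zero-point energy above the reactant at its lowest located minimum at ωB97M-V/def2-TZVP//B3LYP-D3(BJ)/def2-SVP in the gas phase. The next rung is a 29.9 kcal/mol barrier in enthalpy above the reactant at its lowest located minimum at ωB97M-V/def2-TZVP//B3LYP-D3(BJ)/def2-SVP in the gas phase. Then comes a 29.8 kcal/mol barrier in free energy (harmonic, 1 atm) above the reactant at its lowest located minimum at ωB97M-V/def2-TZVP//B3LYP-D3(BJ)/def2-SVP in the gas phase. Changing the treatment of the low modes brings a 29.6 kcal/mol barrier in free energy (low modes after Grimme, 1 atm) above the reactant at its lowest located minimum at ωB97M-V/def2-TZVP//B3LYP-D3(BJ)/def2-SVP in the gas phase.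

A standard state fixes the concentration that every species is referred to: for dissolved species that means unit concentration in moles per litre, in place of unit pressure. On that footing the harmonic count stands at a 29.8 kcal/mol barrier in free energy (harmonic, 1 M) above the reactant at its lowest located minimum at ωB97M-V/def2-TZVP//B3LYP-D3(BJ)/def2-SVP in the gas phase. Its partner for the low modes is a 29.6 kcal/mol barrier in free energy (low modes after Grimme, 1 M) above the reactant at its lowest located minimum at ωB97M-V/def2-TZVP//B3LYP-D3(BJ)/def2-SVP in the gas phase.

Where does the count start? The minimum at the reactant end of the path is a starting point of its own, and from there the calculation has a 31.5 kcal/mol barrier in electronic energy above the minimum at the reactant end of the path at ωB97M-V/def2-TZVP//B3LYP-D3(BJ)/def2-SVP in the gas phase.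

Now where the step leads. The path ends at a reaction energy of 7.4 kcal/mol in electronic energy between the minima at the two ends of the path at ωB97M-V/def2-TZVP//B3LYP-D3(BJ)/def2-SVP in the gas phase. The geometry method has a reaction energy of 9.5 kcal/mol in electronic energy between the minima at the two ends of the path at B3LYP-D3(BJ)/def2-SVP in the gas phase. The separated molecules give a reaction energy of 8.2 kcal/mol in electronic energy between the separate, relaxed molecules of the two sides at ωB97M-V/def2-TZVP//B3LYP-D3(BJ)/def2-SVP in the gas phase. The blind forecast of 5.0 kcal/mol for the reaction energy in electronic energy between the separate, relaxed molecules of the two sides at ωB97M-V/def2-TZVP//B3LYP-D3(BJ)/def2-SVP in the gas phase was 3.2 kcal/mol too low.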